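Question: for the step `C[C:2]1(O)C[C:5]1(NN)[OH:4].[CH2:9]=[CH2:7]>>C[C:2](O)(C[C:5](NN)=[O:4])[CH2:7][CH3:9]`, how high is the barrier, how far is it corrected, and what margin goes with a further step of its class?

Answer: the ring of atoms in which the bonds change has six members at the saddle point: C2, C5, O4, H4, C9 and C7. What changes in this step is this: a carbon-carbon bond forms, a carbon-hydrogen bond forms, a carbon-carbon bond breaks, a hydrogen-oxygen bond breaks, a carbon-oxygen single bond becomes a double bond and a carbon-carbon double bond becomes a single bond; the class of this step holds steps that start from two molecules, taken from a public data set and computed anew, that share one pattern of such changes with it. Of a structure only the changing bonds, and which of them have an atom in common, decide on membership; 10 non-hydrogen atoms is the largest member's size.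

One molecule is `C[C:2]1(O)C[C:5]1([OH:4])NN`, a three-membered carbon ring made of C2, C5 and one methylene carbon. C2 bears a methyl group and a hydroxyl group. C5 bears a hydrazinyl group, attached through a nitrogen that carries one hydrogen, and the oxygen O4, which carries H4. Each of the two labelled ring carbons therefore has an oxygen on it, and the methylene carbon between them carries two hydrogens and no group. The other molecule is `[CH2:9]=[CH2:7]`, ethene, whose carbons C7 and C9 are two methylene ends with no substituent on either.

At the oxygen, O4-H4 breaks, and at C9, C9-H4 forms, which places H4 on carbon. At C5, C2-C5 breaks and the three-membered ring opens, while C5-O4 rises to a double bond. At C7, C2-C7 forms and C7-C9 drops to a single bond.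

The product `[CH3:9][CH2:7][C:2](C)(O)C[C:5](=[O:4])NN` is an open chain. New in it are an ethyl group on C2, with C7 as its methylene carbon and C9 as its methyl carbon, and a carbonyl group at C5. C2 now bears four groups: methyl, hydroxyl, the ethyl group and the methylene carbon that links it to C5. C5 now bears the doubly bonded O4, the hydrazinyl group and that same methylene carbon.

One level throughout, B3LYP-D3(BJ)/def2-SVP, geometries and harmonic frequencies included; 298.15 K, ideal gases at 1 atm each; in this class two molecules meet at the saddle point; each barrier is taken from the separated molecules. To the electronic barrier are added the changes in zero-point energy and thermal enthalpy and the entropy term, which is minus the temperature times the change in entropy. This step has an electronic barrier of 28.4 kcal/mol; in free energy it stands at 37.9 kcal/mol: a correction of +9.5 kcal/mol. The entropy term alone comes to +11.4 kcal/mol: at the saddle point two molecules move as one unit, and free motion has turned into vibration. Over 67 counted steps of the class: a median correction of +9.3 kcal/mol, +7.6 kcal/mol to +10.8 kcal/mol for four in five; this step's correction lies inside that range. The rule to carry over: electronic barrier plus 9.3 kcal/mol gives the barrier in free energy, within 1.7 kcal/mol for at least four in five counted steps. Tried on this step: 28.4 kcal/mol and 9.3 kcal/mol add up to 37.7 kcal/mol; the calculation gives 37.9 kcal/mol: 0.2 kcal/mol off, inside the margin. With the geometries unchanged, a better level, ωB97M-V/def2-TZVP, gives this step an electronic barrier of 41.0 kcal/mol.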